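`F[C:5]([CH:2]=[C:9]=[O:10])=[O:7].FC(F)(F)[CH:4]=[O:3]>>FC(F)(F)[C@H:4]1[O:7][C:5](F)=[CH:2][C:9](=[O:10])[O:3]1`

`F[C:5]([CH:2]=[C:9]=[O:10])=[O:7].[CH2:4]=[O:3]>>F[C:5]1=[CH:2][C:9](=[O:10])[O:3][CH2:4][O:7]1`

The two reactions drawn here belong to one class: read from left to right, each is a [4+2] cycloaddition of an alpha-oxoketene with a carbonyl compound to a 1,3-dioxin-4-one.

The single change between the two structures is the group on C4: a trifluoromethyl group in the trifluoromethyl member, a hydrogen atom in the hydrogen member. C4 is the carbonyl carbon of the aldehyde partner, trifluoroacetaldehyde in the trifluoromethyl member and formaldehyde in the hydrogen member. C4 gains a bond in the reaction, which places the changed group directly on a reacting atom. The other partner is the same molecule in both reactions: an alpha-oxoketene, in which the ketene unit O10, C9, C2 is joined through C2 to C5, the carbon of an acyl fluoride with its carbonyl oxygen O7. Two bonds form, O7-C4 and C9-O3, and no bond breaks as drawn. Each of C4-O3, O7-C5 and C2-C9 drops to a single bond, and C5-C2 rises to a double bond. Each product is a six-membered ring running C4, O7, C5, C2, C9, O3. In this ring C5 bears the fluorine atom, C9 bears the exocyclic carbonyl oxygen O10, and C4 bears the changed group and one further hydrogen atom.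

All barriers here are electronic energies in the gas phase; one set of geometries, from B3LYP-D3(BJ)/def2-SVP, serves both levels; which barrier is the lower is said only for gaps over 1.0 kcal/mol; both members' barriers are counted from the separated molecules. The trifluoromethyl member comes to a barrier of 7.1 kcal/mol at M06-2X/def2-TZVP, the hydrogen member to one of 5.4 kcal/mol, a gap of 1.7 kcal/mol with the hydrogen member as the lower. At ωB97M-V/def2-TZVP the barrier is 6.3 kcal/mol for the trifluoromethyl member and 4.6 kcal/mol for the hydrogen member; the gap is 1.7 kcal/mol, and the lower barrier is the hydrogen member's. From M06-2X/def2-TZVP to ωB97M-V/def2-TZVP the trifluoromethyl member's barrier moves by -0.8 kcal/mol and the hydrogen member's by -0.8 kcal/mol; the gap, the hydrogen member's barrier less the trifluoromethyl member's, stays at -1.7 kcal/mol: unchanged to the tenth. Taking the counted pairs of the class together, 628 pairs of 377 reactions, 1.3 kcal/mol is the median size of a barrier's move and 0.3 kcal/mol that of a gap's; eight of ten gaps move by 0.6 kcal/mol or less; the order that is called at M06-2X/def2-TZVP, in 302 pairs, stands at ωB97M-V/def2-TZVP in 245, is turned round in none and is too close to call in 57; this pair is among those counted. Where a further pair of the class comes in, the gap at M06-2X/def2-TZVP stands for the gap at ωB97M-V/def2-TZVP, give or take 0.6 kcal/mol in eight cases of ten; the barriers themselves move at least twice as far: 1.3 kcal/mol in the median against 0.3 kcal/mol; these numbers leave aside how near either level comes to the truth. Worked on this pair: a move of 0.0 kcal/mol, within the allowance of 0.6 kcal/mol; and the order stands: the lower barrier is the hydrogen member's at M06-2X/def2-TZVP and at ωB97M-V/def2-TZVP.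

How often such an estimate holds was counted on some computed cases of the class; for further cases it may hold less often.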